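Read the groups at the reacting atoms off this drawing, `CO/[CH:2]=[CH:7]/COC/[CH:8]=[CH:3]/[CH:1]=[CH2:5]>>CO[C@@H:2]1[CH2:5][CH:1]=[CH:3][C@@H:8]2COC[C@H:7]21`: a methoxy group sits on C2, and a tether of methylene, ether oxygen and methylene links C7 to C8. As drawn, from left to right, this step is an intramolecular Diels-Alder reaction.

What is the molecule on the left? It is one open chain, `[CH2:5]=[CH:1]/[CH:3]=[CH:8]/COC/[CH:7]=[CH:2]/OC`. You find a diene at one end of it, the four carbons C8, C3, C1 and C5 in a row, with C5 as its methylene end. The partner double bond is C2-C7, at the other end of the tether. Each of the two reacting units therefore belongs to the same molecule, and C8 and C7 are the atoms that carry the tether.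

And on the right? You have one molecule again, now with two rings, `CO[C@@H:2]1[CH2:5][CH:1]=[CH:3][C@@H:8]2COC[C@H:7]21`. Which bonds are new? C5-C2 forms and C8-C7 forms, two new carbon-carbon bonds. Which bonds give up their double bond? C2-C7 drops to a single bond, C5-C1 drops to a single bond, and C3-C8 drops to a single bond. Where does the remaining double bond stand? C1-C3 rises to a double bond, inside the new six-membered ring of C2, C5, C1, C3, C8 and C7. The tether and C7 and C8 make up a five-membered ring holding the oxygen, and the two rings share C7 and C8. The product is drawn with three stereocentres, at C2, C7 and C8.

The geometries, the harmonic frequencies and the energies all come from one level, B3LYP-D3(BJ)/def2-SVP in the gas phase; throughout this class one molecule becomes another; the two reaction energies told here are taken between the reactant and the product, each at its lowest located minimum, as the product side's energy less the reactant side's; 298.15 K, every species an ideal gas at 1 atm. This step's reaction energy: -28.9 kcal/mol in electronic energy, -22.4 kcal/mol in free energy; the correction is +6.5 kcal/mol. Zero-point energy and thermal enthalpy give +2.0 kcal/mol of the correction, the entropy term +4.5 kcal/mol. Taking every class together, over 14,077 computed steps in which one molecule becomes another, none larger than 26 non-hydrogen atoms, the median of the corrections is 0.0 kcal/mol and four in five fall between -1.7 kcal/mol and +2.8 kcal/mol; for a step whose class is not counted, that gives: the electronic reaction energy as it stands, margin 2.8 kcal/mol. The 360 steps counted for this class have their median correction at +7.5 kcal/mol, and four in five of the corrections lie between +6.3 kcal/mol and +9.1 kcal/mol; this step's own correction lies inside that range. The class's rule gives a further step's reaction energy in free energy as its electronic reaction energy plus 7.5 kcal/mol, give or take 1.6 kcal/mol, as far as that range reaches from the median; what the margin covers is the correction's spread, not the error of a reaction energy. On this step the coarser rule adds nothing: -28.9 kcal/mol against -22.4 kcal/mol computed, 6.5 kcal/mol apart, outside the coarser rule's margin of 2.8 kcal/mol. The class's rule, worked likewise: -28.9 kcal/mol plus 7.5 kcal/mol gives -21.4 kcal/mol, 1.0 kcal/mol from the computed -22.4 kcal/mol, inside the class's margin of 1.6 kcal/mol; here the class's rule comes nearer.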